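Start with the ring of five atoms in which the bonds change, and read it off the reaction as drawn: `N#CC[C:6](CC#N)=[S+:3][O-:2].c1coc(C[C:8]#[CH:5])n1>>N#CC[C:6]1(CC#N)[S:3][O:2][C:8](Cc2ncco2)=[CH:5]1`. As drawn, from left to right, this step is a 1,3-dipolar cycloaddition of a sulfine (a thiocarbonyl oxide) to an alkyne. Walk round that ring with me: C6, S3, O2, C8, C5. C6 carries two cyanomethyl groups and is doubly bonded to S3, and S3 holds O2. On the alkyne, C5 is the terminal carbon with its hydrogen, and C8 bears the methylene group that links it to the oxazole ring. Two bonds form, C6-C5 and O2-C8. C6-S3 drops to a single bond. C5-C8, a triple bond in the drawing, stands as a double bond in the product.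

So how high is the barrier of this step? In which kind of energy do you quote it, and from which zero? You need one convention for a start: what follows is electronic energy at ωB97M-V/def2-TZVP on geometries from B3LYP-D3(BJ)/def2-SVP in the gas phase wherever nothing else is named, with each barrier counted from the separated molecules. On that footing, the calculation gives a 17.5 kcal/mol barrier in electronic energy above the separated molecules at ωB97M-V/def2-TZVP//B3LYP-D3(BJ)/def2-SVP in the gas phase.

Now go through the kinds of energy one at a time. What about zero-point energy? Next comes an 18.4 kcal/mol barrier in electronic energy with zero-point energy above the separated molecules at ωB97M-V/def2-TZVP//B3LYP-D3(BJ)/def2-SVP in the gas phase. And enthalpy? Here you read a 17.8 kcal/mol barrier in enthalpy above the separated molecules at ωB97M-V/def2-TZVP//B3LYP-D3(BJ)/def2-SVP in the gas phase. The free energy of activation is the free energy of the transition state minus that of the chosen starting point, the quantity that goes into a rate constant. For this saddle point, the computed value is a 32.5 kcal/mol barrier in free energy (harmonic, 1 atm) above the separated molecules at ωB97M-V/def2-TZVP//B3LYP-D3(BJ)/def2-SVP in the gas phase. Treat the low modes after Grimme, and you arrive at a 33.0 kcal/mol barrier in free energy (low modes after Grimme, 1 atm) above the separated molecules at ωB97M-V/def2-TZVP//B3LYP-D3(BJ)/def2-SVP in the gas phase. What does the standard state do? The harmonic treatment brings a 30.6 kcal/mol barrier in free energy (harmonic, 1 M) above the separated molecules at ωB97M-V/def2-TZVP//B3LYP-D3(BJ)/def2-SVP in the gas phase. With Grimme's low modes, you have a 31.1 kcal/mol barrier in free energy (low modes after Grimme, 1 M) above the separated molecules at ωB97M-V/def2-TZVP//B3LYP-D3(BJ)/def2-SVP in the gas phase.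

Now ask where the count begins. Take the complex of the two partners as your zero, and the bare figure is a 27.3 kcal/mol barrier in electronic energy above the complex of the two partners at ωB97M-V/def2-TZVP//B3LYP-D3(BJ)/def2-SVP in the gas phase. Its free-energy counterpart is a 29.8 kcal/mol barrier in free energy (harmonic, 1 atm) above the complex of the two partners at ωB97M-V/def2-TZVP//B3LYP-D3(BJ)/def2-SVP in the gas phase. Counted from the complex of the two partners the barrier in electronic energy at B3LYP-D3(BJ)/def2-SVP in the gas phase is 13.6 kcal/mol higher than counted from the separated molecules. One caution: in a basis of this size each partner borrows the other's basis functions once the two are close, which lowers the complex and the transition state by a few kcal/mol against the separated molecules (basis-set superposition).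

Where does the step lead? It leads to `N#CC[C:6]1(CC#N)[CH:5]=[C:8](Cc2ncco2)[O:2][S:3]1`, in which C6, S3, O2, C8 and C5 form a closed ring. The step has a reaction energy of -47.7 kcal/mol in electronic energy between the minima at the two ends of the path at ωB97M-V/def2-TZVP//B3LYP-D3(BJ)/def2-SVP in the gas phase. The geometry method gives a reaction energy of -54.8 kcal/mol in electronic energy between the minima at the two ends of the path at B3LYP-D3(BJ)/def2-SVP in the gas phase.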